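Which bonds change in `[CH2:5]=[NH+:3][CH2-:1].C[C:2]#[C:6]C1CCCC1>>C[C:2]1=[C:6](C2CCCC2)[CH2:1][NH:3][CH2:5]1`, and what barrier does the step have? C5-C2 and C1-C6 have to be made, and no bond in the drawing has to break outright. The step drawn here, read from left to right, is a 1,3-dipolar cycloaddition of an azomethine ylide to an alkyne. The azomethine ylide `[CH2:5]=[NH+:3][CH2-:1]` is a chain of three heavy atoms: C5 is a methylene end joined by a double bond to N3, N3 carries one hydrogen and the formal positive charge, and C1 is a methylene end with the formal negative charge. The alkyne `C[C:2]#[C:6]C1CCCC1` has its triple bond between C2 and C6, with a methyl group on C2 and a cyclopentyl ring on C6. C5-N3 drops to a single bond, and C2-C6 drops to a double bond. The product `C[C:2]1=[C:6](C2CCCC2)[CH2:1][NH:3][CH2:5]1` has a new ring of five atoms, closed by the new bonds C5-C2 and C1-C6. It carries no formal charge, and N3 is now a neutral ring nitrogen with its one hydrogen. Electronic energies in the gas phase, barriers from the separated molecules; both levels on geometries from B3LYP-D3(BJ)/def2-SVP. 2.6 kcal/mol at B3LYP-D3(BJ)/def2-SVP, 4.4 kcal/mol at ωB97M-V/def2-TZVP: this step's barrier moves by +1.8 kcal/mol between the two. In its class 209 steps are computed alike, median move +2.8 kcal/mol; eight of ten of those steps lie between +1.9 kcal/mol and +3.7 kcal/mol: this step lies under the lower end of that span. What carries over to a next step computed alike is the barrier at B3LYP-D3(BJ)/def2-SVP plus the class's median, with an allowance of 0.9 kcal/mol, as an estimate of the barrier at ωB97M-V/def2-TZVP: no fewer than eight of ten counted steps lay within the allowance. By themselves this step's two barriers differ by 1.8 kcal/mol; the sum comes to 5.4 kcal/mol with the median, 1.0 kcal/mol away: outside the allowance. This step does not belong to the 209 steps counted.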